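Let us start with what the drawing shows. The diene `C/[CH:6]=[CH:9]/[CH:4]=[CH:5]/Cl` carries a methyl group on C6 and a chlorine on C5, the two ends of its four-carbon chain. The other molecule, `O=C/[CH:8]=[CH:2]/Cl`, has a chlorine on C2 and a formyl group on C8. So every carbon that takes a new bond bears a substituent. In the product `C[C@H:6]1[CH:9]=[CH:4][C@@H:5](Cl)[C@H:8](C=O)[C@H:2]1Cl` a six-membered ring is closed. C6-C2 forms and C5-C8 forms. C6-C9 drops to a single bond, C4-C5 drops to a single bond, C2-C8 drops to a single bond, and C9-C4 rises to a double bond. At the saddle point the reacting atoms form a ring of six atoms, with the diene s-cis and the approach exo.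

How high is the barrier of this step? And how many different numbers can that one saddle point carry? We fix a convention before any energy goes on the board: unless something else is named, an energy here is an electronic energy at ωB97M-V/def2-TZVP on geometries from B3LYP-D3(BJ)/def2-SVP in the gas phase, and a barrier is counted from the separated molecules.

In that convention we write down a 17.8 kcal/mol barrier in electronic energy above the separated molecules at ωB97M-V/def2-TZVP//B3LYP-D3(BJ)/def2-SVP in the gas phase. Now we walk through the kinds of energy. With the vibrational ground state counted in, we have a 19.6 kcal/mol barrier in electronic energy with zero-point energy above the separated molecules at ωB97M-V/def2-TZVP//B3LYP-D3(BJ)/def2-SVP in the gas phase. The thermal terms then give an 18.7 kcal/mol barrier in enthalpy above the separated molecules at ωB97M-V/def2-TZVP//B3LYP-D3(BJ)/def2-SVP in the gas phase. What does the free energy do? The calculation gives a 33.3 kcal/mol barrier in free energy (harmonic, 1 atm) above the separated molecules at ωB97M-V/def2-TZVP//B3LYP-D3(BJ)/def2-SVP in the gas phase. For the size of that move, going from electronic energy to free energy (harmonic, 1 atm) at B3LYP-D3(BJ)/def2-SVP in the gas phase raises the barrier, counted from the separated molecules, by 15.5 kcal/mol. If the low modes are handled after Grimme, the same saddle point carries a 33.6 kcal/mol barrier in free energy (low modes after Grimme, 1 atm) above the separated molecules at ωB97M-V/def2-TZVP//B3LYP-D3(BJ)/def2-SVP in the gas phase.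

Then the standard state. The standard state of a free energy for dissolved species is a fixed molar concentration of each species, in place of the fixed pressure used for a gas. Converted that way, the harmonic value becomes a 31.4 kcal/mol barrier in free energy (harmonic, 1 M) above the separated molecules at ωB97M-V/def2-TZVP//B3LYP-D3(BJ)/def2-SVP in the gas phase, and the Grimme variant becomes a 31.7 kcal/mol barrier in free energy (low modes after Grimme, 1 M) above the separated molecules at ωB97M-V/def2-TZVP//B3LYP-D3(BJ)/def2-SVP in the gas phase.

Next we keep the geometries and change the level of theory. Side by side, the barrier in electronic energy above the separated molecules in the gas phase, always with the saddle point and the minima on both sides as optimised at B3LYP-D3(BJ)/def2-SVP, comes to 10.3 kcal/mol at B3LYP-D3(BJ)/def2-SVP, 13.5 kcal/mol at M06-2X/6-31G(d), 17.1 kcal/mol at ωB97X-D/6-311+G(d,p), 15.2 kcal/mol at ωB97X-D/def2-SVP and 17.8 kcal/mol at ωB97M-V/def2-TZVP. Against the geometry's own level we note each step in turn. Set against B3LYP-D3(BJ)/def2-SVP, M06-2X/6-31G(d)//B3LYP-D3(BJ)/def2-SVP raises the barrier, counted from the separated molecules, by 3.2 kcal/mol, both in electronic energy in the gas phase. Set against B3LYP-D3(BJ)/def2-SVP, ωB97X-D/def2-SVP//B3LYP-D3(BJ)/def2-SVP raises the barrier, counted from the separated molecules, by 4.9 kcal/mol, both in electronic energy in the gas phase. Set against B3LYP-D3(BJ)/def2-SVP, ωB97X-D/6-311+G(d,p)//B3LYP-D3(BJ)/def2-SVP raises the barrier, counted from the separated molecules, by 6.8 kcal/mol, both in electronic energy in the gas phase.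

What does a surrounding medium do to the number? For toluene, going from the gas phase to a conductor-like polarizable continuum model of toluene at B3LYP-D3(BJ)/def2-SVP, in electronic energy, moves the barrier, counted from the separated molecules, by 0.9 kcal/mol, which counts as about the same. With the other model of that solvent, going from the gas phase to the SMD (solvation model based on density) continuum model of toluene at B3LYP-D3(BJ)/def2-SVP, in electronic energy, raises the barrier, counted from the separated molecules, by 1.3 kcal/mol. For acetonitrile, going from the gas phase to a conductor-like polarizable continuum model of acetonitrile at B3LYP-D3(BJ)/def2-SVP, in electronic energy, raises the barrier, counted from the separated molecules, by 1.8 kcal/mol. And finally, going from the gas phase to the SMD (solvation model based on density) continuum model of acetonitrile at B3LYP-D3(BJ)/def2-SVP, in electronic energy, raises the barrier, counted from the separated molecules, by 1.8 kcal/mol.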